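Let us put the step on the board and look at it slowly: `COC[CH:9]=[CH2:1].Fc1cc(F)cc([C:10](=[O:8])[O:3][OH:4])c1>>COC[C@H:9]1[CH2:1][O:4]1.Fc1cc(F)cc([C:10]([OH:8])=[O:3])c1`. On the left, C9 carries a methoxymethyl group, and C1 is a bare methylene end joined to C9 by the double bond. In the other molecule, O4 carries H4 and is bonded to O3. O3 sits on C10, and C10 carries the carbonyl oxygen O8 and a benzene ring with two fluorines.

Now we read across the arrow. C1-O4 and C9-O4 form, and O4 ends up in a three-membered ring with C1 and C9. O4-O3 breaks, O4-H4 breaks and H4-O8 forms, so the hydrogen ends up on O8. As drawn, C1-C9 drops to a single bond, O3-C10 rises to a double bond and C10-O8 drops to a single bond. The step drawn here, read from left to right, is an epoxidation of an alkene by a peracid (the Prilezhaev reaction).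

The saddle point and the minima on both sides were optimised at B3LYP-D3(BJ)/def2-SVP. Every other level we discuss is a single point on those geometries. That leaves us with three questions on the board. How high is the barrier? What is the energy of the two product molecules against the two reactant molecules? And how far do these numbers differ from level to level?

To begin, we need our convention: unless something else is named, an energy here is an electronic energy at B3LYP-D3(BJ)/def2-SVP in the gas phase, and a barrier is counted from the separated molecules. The saddle point comes out with an 8.8 kcal/mol barrier in electronic energy above the separated molecules at B3LYP-D3(BJ)/def2-SVP in the gas phase. For the whole step, the calculation gives a -48.8 kcal/mol reaction energy in electronic energy between the separate, relaxed molecules of the two sides at B3LYP-D3(BJ)/def2-SVP in the gas phase.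

Let us start down the row of levels with the same basis set. Here we have a 13.8 kcal/mol barrier in electronic energy above the separated molecules at B3LYP/def2-SVP//B3LYP-D3(BJ)/def2-SVP in the gas phase. The whole step comes to a -49.0 kcal/mol reaction energy in electronic energy between the separate, relaxed molecules of the two sides at B3LYP/def2-SVP//B3LYP-D3(BJ)/def2-SVP in the gas phase. Going from B3LYP-D3(BJ)/def2-SVP to B3LYP/def2-SVP//B3LYP-D3(BJ)/def2-SVP, in electronic energy in the gas phase, raises the barrier, counted from the separated molecules, by 5.0 kcal/mol.

Next comes a change of basis set alone. The saddle point now carries an 11.0 kcal/mol barrier in electronic energy above the separated molecules at B3LYP-D3(BJ)/def2-TZVP//B3LYP-D3(BJ)/def2-SVP in the gas phase. Across the whole step we find a -46.2 kcal/mol reaction energy in electronic energy between the separate, relaxed molecules of the two sides at B3LYP-D3(BJ)/def2-TZVP//B3LYP-D3(BJ)/def2-SVP in the gas phase. Going from B3LYP-D3(BJ)/def2-SVP to B3LYP-D3(BJ)/def2-TZVP//B3LYP-D3(BJ)/def2-SVP, in electronic energy in the gas phase, raises the barrier, counted from the separated molecules, by 2.2 kcal/mol.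

We stay on that basis set and write up another functional. This gives us a 14.6 kcal/mol barrier in electronic energy above the separated molecules at PBE0-D3(BJ)/def2-TZVP//B3LYP-D3(BJ)/def2-SVP in the gas phase. Beside it goes a -51.4 kcal/mol reaction energy in electronic energy between the separate, relaxed molecules of the two sides at PBE0-D3(BJ)/def2-TZVP//B3LYP-D3(BJ)/def2-SVP in the gas phase. Going from B3LYP-D3(BJ)/def2-SVP to PBE0-D3(BJ)/def2-TZVP//B3LYP-D3(BJ)/def2-SVP, in electronic energy in the gas phase, raises the barrier, counted from the separated molecules, by 5.8 kcal/mol.

A further functional on that basis set comes next. On the board now is a 20.0 kcal/mol barrier in electronic energy above the separated molecules at ωB97M-V/def2-TZVP//B3LYP-D3(BJ)/def2-SVP in the gas phase. The two sides of the arrow are separated by a -50.4 kcal/mol reaction energy in electronic energy between the separate, relaxed molecules of the two sides at ωB97M-V/def2-TZVP//B3LYP-D3(BJ)/def2-SVP in the gas phase. Going from B3LYP-D3(BJ)/def2-SVP to ωB97M-V/def2-TZVP//B3LYP-D3(BJ)/def2-SVP, in electronic energy in the gas phase, raises the barrier, counted from the separated molecules, by 11.2 kcal/mol.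

The last level pairs the basis set of the geometry with one more functional. We write down an 18.4 kcal/mol barrier in electronic energy above the separated molecules at ωB97X-D/def2-SVP//B3LYP-D3(BJ)/def2-SVP in the gas phase. For the whole step there is a -54.5 kcal/mol reaction energy in electronic energy between the separate, relaxed molecules of the two sides at ωB97X-D/def2-SVP//B3LYP-D3(BJ)/def2-SVP in the gas phase. Going from B3LYP-D3(BJ)/def2-SVP to ωB97X-D/def2-SVP//B3LYP-D3(BJ)/def2-SVP, in electronic energy in the gas phase, raises the barrier, counted from the separated molecules, by 9.6 kcal/mol.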